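What the forecaster could see in this case was limited to the two structures, the bonds that change, the level and medium of the calculation and the question asked. No number of the calculation was in its view. The reaction as drawn is `COC(=O)c1ccc(S[C:9]([O:5][CH2:6][CH:3]=[CH2:2])=[S:7])cc1>>COC(=O)c1ccc(S[C:9](=[O:5])[S:7][CH2:2][CH:3]=[CH2:6])cc1`.

On the left, C9 carries S7 as a thiocarbonyl sulfur, and it also carries O5 and the sulfur of the arylthio group. The benzene ring of that group has a methyl ester para to the sulfur. O5 is bonded to C6, the methylene end of the allyl chain, and the double bond of that chain lies between C3 and C2. On the right, C9 carries O5 as a carbonyl oxygen, S7 is bonded to C2, and the chain has its double bond between C3 and C6. Read from the drawing, S7-C2 forms and O5-C6 breaks. C9-O5 rises to a double bond and C6-C3 rises to a double bond, while S7-C9 drops to a single bond and C3-C2 drops to a single bond.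

The step drawn here, read from left to right, is a concerted [3,3] rearrangement of an O-allylic thiono compound to the S-allylic thiolo compound.

The atoms O5, C6, C3, C2, S7 and C9 make up a ring of six atoms at the transition state, and they lie roughly as in the boat form of cyclohexane. The forecaster began from that shape and expected the boat to lie above a chair form. It reasoned that the sulfur terminus and the allyl terminus would eclipse in the boat. It thought the lone pairs on S7 and the allyl pi system would then be poorly aligned. The forecaster assumed that the arylthio group and the remote ester would act as spectators. It expected them to lower the barrier only slightly. The forecaster reasoned from an estimate for the chair and expected the boat barrier to carry the penalty on top of it.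

For the geometry of the saddle point, the forecaster expected O5-C6 to be stretched beyond its normal length yet still unbroken. It reasoned that a sulfur bond would begin to form at large distance and that S7-C2 would still be extended at the saddle point. The forecaster reasoned that trading the thiocarbonyl for a carbonyl would make the step downhill overall. It judged that bond making and bond breaking would be advanced to roughly equal degrees. It concluded that the transition state would be central despite that driving force.

The calculation takes up these questions one at a time, beginning with the energy. Barriers are counted from the minimum at the reactant end of the path; unless something else is named they are given in free energy (harmonic, 1 M), in the gas phase, at ωB97M-V/def2-TZVP//B3LYP-D3(BJ)/def2-SVP. For this step the calculation gives a 28.7 kcal/mol barrier in free energy (harmonic, 1 M) above the minimum at the reactant end of the path at ωB97M-V/def2-TZVP//B3LYP-D3(BJ)/def2-SVP in the gas phase. The blind forecast of 30.0 kcal/mol for the barrier in free energy (harmonic, 1 M) above the minimum at the reactant end of the path at ωB97M-V/def2-TZVP//B3LYP-D3(BJ)/def2-SVP in the gas phase was 1.3 kcal/mol too high, which counts as a hit. Beyond the barrier stands a reaction energy in free energy (harmonic, 1 M) between the minima at the two ends of the path at ωB97M-V/def2-TZVP//B3LYP-D3(BJ)/def2-SVP in the gas phase that comes to -16.1 kcal/mol.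

The geometry comes next, and the breaking bond is the natural place to start. The computed path begins with an O5-C6 distance of 1.45 Å at the reactant end of the path and passes through an O5-C6 distance of 1.90 Å at the transition state. The forecast of 2.05 Å for O5-C6 was 0.15 Å too long, which counts as a hit. For the forming bond, the optimised geometries carry an S7-C2 distance of 1.85 Å at the product end of the path and an S7-C2 distance of 2.63 Å at the transition state. The forecast of 2.60 Å for S7-C2 was 0.03 Å too short, which counts as a hit.

Distances locate the atoms, and they leave open how far each bond has changed. For that question a further measure is needed: by bond order is meant the Wiberg bond order in the IAO basis, by charge the IAO charge, at B3LYP-D3(BJ)/def2-SVP. The two bonds that form and break in the drawing carry an S7-C2 bond order of 0.28 at the transition state and an O5-C6 bond order of 0.42. The two ring bonds at C9 show a C9-O5 bond order of 1.45 and an S7-C9 bond order of 1.40. Along the allyl chain the saddle point has a C6-C3 bond order of 1.34 and a C3-C2 bond order of 1.58.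

The charges can be read atom by atom along the same path. The oxygen appears as O5 with a charge of -0.29 e at the reactant end of the path and as O5 with a charge of -0.37 e at the transition state. The allyl terminus that meets sulfur appears as C2 with a charge of -0.26 e at the reactant end of the path and as C2 with a charge of -0.18 e at the transition state.

The shape of the path can now be stated: the path runs in one stage. S7-C2 has made 29% of its change in bond order at the transition state, and O5-C6 has made 52% of its change in bond order. At the transition state, S7-C2 is less advanced than O5-C6. Bond making and bond breaking are thus less evenly advanced than the forecaster expected. The two forming and breaking bonds have made 40% of their change in bond order on average at the transition state. As to the place of the saddle point on the path, the blind forecast that the transition state would be central holds: the transition state is central.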